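The forecaster thought first of a shift in which a chain of six carbon atoms exchanges one single bond for another. The chain can be read off the reactant `CC(C)[C:4]([CH2:7][CH2:8][CH:5]=[CH2:1])=[CH2:3]`: C1 is doubly bonded to C5, C5 is joined to C8, C8 to C7, C7 to C4, and C4 is doubly bonded to C3. The isopropyl group stands on C4.

What has to happen to this chain? C8-C7 breaks and C1-C3 forms. C5-C8 rises to a double bond, and so does C7-C4. C1-C5 drops to a single bond, and C4-C3 does likewise. The reacting atoms close a ring of six at the transition state, and the shape asked about is the boat.

What comes out of it? The product is `C=CCCC(=C)C(C)C`, which as a drawn structure is the same molecule as the reactant. The isopropyl group still stands on C4, and C4 still carries a double bond to a methylene end.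

Where on the path should the transition state lie? The forecaster reasoned that a rearrangement leading back to the same molecule should have no free energy change. It reasoned that the saddle point would then stand midway between the two sides. The forecaster reasoned that the substituent on C4 should bias neither C3 nor C7.

How long should the two partial bonds be? The forecaster expected the boat to keep its two allyl parts further apart than a chair would. It reasoned that the forming and the breaking bond should have the same length, and it guessed one value for both.

How high should the barrier be? The forecaster expected the boat to lie above the chair, through eclipsing of the two allyl parts and an unfavourable contact between C4 and C5. The forecaster thought that the alkyl group on C4 would bring the barrier down only mildly. It reasoned that the loss of rotational freedom in the ring would add something in free energy.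

Now to the geometry that the calculation finds. As for the course of the path, the path runs in one stage. The saddle point shows 2.21 Å for C1-C3 and 2.18 Å for C8-C7 at the transition state. For reference, the calculation places C8-C7 at 1.53 Å at the reactant end of the path, and C1-C3 at 1.55 Å at the product end of the path.

How are the electrons shared out around the ring? Here by bond order is meant the Wiberg bond order in the IAO basis, by charge the IAO charge, at B3LYP-D3(BJ)/def2-SVP. The calculation gives C1-C3 with a bond order of 0.41 at the transition state and C8-C7 with a bond order of 0.43. The four bonds inside the allyl parts come next: C5-C8 with a bond order of 1.46, C7-C4 with a bond order of 1.43 and C1-C5 with a bond order of 1.48. The fourth is C4-C3 with a bond order of 1.45. By the calculation, the two forming and breaking bonds have made 49% of their change in bond order on average.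

Do the four ends of the allyl parts carry different charges? At the saddle point the calculation finds a charge of -0.27 e on C1 and a charge of -0.27 e on C3. The other pair has a charge of -0.27 e on C8 and a charge of -0.27 e on C7.

What does the passage cost? A word on conventions: energies are given in free energy (harmonic, 1 atm) at ωB97M-V/def2-TZVP//B3LYP-D3(BJ)/def2-SVP in the gas phase, unless something else is named, and a barrier is counted from the reactant at its lowest located minimum. The calculation gives a barrier of 45.4 kcal/mol in free energy (harmonic, 1 atm) above the reactant at its lowest located minimum at ωB97M-V/def2-TZVP//B3LYP-D3(BJ)/def2-SVP in the gas phase. Between the two sides it gives a reaction energy of 0.4 kcal/mol in free energy (harmonic, 1 atm) between the separate, relaxed molecules of the two sides at ωB97M-V/def2-TZVP//B3LYP-D3(BJ)/def2-SVP in the gas phase. How does the choice of functional bear on this? By the calculation, on this one geometry the barrier in free energy (harmonic, 1 atm) above the reactant at its lowest located minimum in the gas phase comes to 39.1 kcal/mol at B3LYP-D3(BJ)/def2-SVP, 42.9 kcal/mol at M06-2X/6-311+G(d,p), 44.0 kcal/mol at M06-2X/def2-SVP, 46.5 kcal/mol at ωB97X-D/def2-SVP and 45.4 kcal/mol at ωB97M-V/def2-TZVP. What does a surrounding medium do? According to the calculation, going from the gas phase to the SMD (solvation model based on density) continuum model of acetonitrile at B3LYP-D3(BJ)/def2-SVP, in electronic energy, moves the barrier by 0.0 kcal/mol, which counts as about the same.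

What became of the guesses? On the place of the saddle point along the path: the blind forecast that the transition state would be central holds: this is a central transition state. On the bond that forms: the blind forecast of 2.18 Å for C1-C3 at the transition state came out 0.03 Å too short, which counts as a hit. On the bond that breaks: the forecast of 2.18 Å for C8-C7 came out exactly right, which counts as a hit. On the height: the blind forecast of 43.0 kcal/mol for the barrier in free energy (harmonic, 1 atm) above the reactant at its lowest located minimum at ωB97M-V/def2-TZVP//B3LYP-D3(BJ)/def2-SVP in the gas phase came out 2.4 kcal/mol too low.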